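The reactant `[O:4]1[NH:7][CH2:6][CH2:5][NH:8]1` is a saturated ring of five atoms. The oxygen O4 stands between two nitrogen atoms, N7 and N8, each of which carries one hydrogen. The ring is completed by two methylene groups, C6 on N7 and C5 on N8. No other substituent sits on any ring atom. The products are `[NH:8]=[CH2:5]`, made of C5 and N8, and `[O-:4][NH+:7]=[CH2:6]`, made of C6, N7 and O4, the oxygen drawn with a negative and the nitrogen with a positive formal charge. To get from one side to the other, C5-C6 breaks and N8-O4 breaks. C5-N8 rises to a double bond, and C6-N7 rises to a double bond. The whole change reads `[O:4]1[NH:7][CH2:6][CH2:5][NH:8]1>>[NH:8]=[CH2:5].[O-:4][NH+:7]=[CH2:6]`.

What would one expect from these structures alone? The forecaster reasoned that the step is the reverse of a dipolar cycloaddition, so it expected a single transition state with no intermediate and a path in one stage. The forecaster judged the two breaking bonds to be unequal. The nitrogen-oxygen bond was thought to be weak and polar, and its stretching should begin to build the charge-separated fragment. The carbon-carbon bond was thought to be strong and nonpolar, and it should give way only once the heteroatoms have begun to reorganise, so that N8-O4 would change before C5-C6. The forecaster assumed that the products would lie above the reactant in electronic energy, since two sigma bonds would be traded for two pi bonds and a charge-separated species. An energy-consuming fragmentation of this kind should then have a late transition state. The forecaster also argued that the lack of stabilising substituents on either fragment should make the barrier a high one.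

Two conventions are needed to follow the path. For the energies, the level is B3LYP-D3(BJ)/def2-SVP in the gas phase and the energies are given in electronic energy, unless something else is named; a barrier is counted from the minimum at the reactant end of the path. For the bonds, the bond orders are of Wiberg's kind, in the IAO basis.

The place to look at the reactant end is the pair of bonds that are to break, with the ring still closed: 1% into the stretch of the path in which the bonds change, the electronic energy at B3LYP-D3(BJ)/def2-SVP in the gas phase stands at 4.0 kcal/mol above the minimum at the reactant end of the path; C5-C6 is 1.55 Å long (bond order 0.97), N8-O4 is 1.58 Å long (0.87). The next thing to look at is the same pair of bonds close to the top of the profile, where the ring of five reacting atoms is opening on two sides: 50% into that stretch the energy stands at 20.1 kcal/mol; C5-C6 is 1.93 Å long (bond order 0.53), N8-O4 is 2.18 Å long (0.35).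

How high is the top? For the path itself the calculation gives a barrier in electronic energy above the minimum at the reactant end of the path at B3LYP-D3(BJ)/def2-SVP in the gas phase that comes to 20.1 kcal/mol. On the same geometries, the second level yields a barrier in electronic energy above the minimum at the reactant end of the path at ωB97M-V/def2-TZVP//B3LYP-D3(BJ)/def2-SVP in the gas phase that comes to 29.7 kcal/mol. As to the height, the blind forecast of 37.0 kcal/mol for the barrier in electronic energy above the minimum at the reactant end of the path at B3LYP-D3(BJ)/def2-SVP in the gas phase lies 16.9 kcal/mol over the calculated value.

Where does the saddle point stand among the bond changes? In the calculation, the transition state lies at 49% of the stretch of the path in which the bonds change. Regarding its position, the blind forecast that the transition state would be late does not hold: judged by how far the bond changes have come, the transition state is central.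

There remains the course of the two cleavages. The forecast that the path would run in one stage holds: along the path the bonds change in one stage. On the sequence of the two bonds, the forecast that N8-O4 would change before C5-C6 along the path has the numbers leaning in its favour: they put N8-O4 ahead, though not by enough on every measure for a firm call.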